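`COC[CH2:3][CH2:2][S@@+:9](C)[CH2-:8]`

Which of H3-C8, H3-C3 and C2-S9 are made, and which are broken, in `COC[CH2:3][CH2:2][S@@+:9](C)[CH2-:8]>>C[S:9][CH3:8].COC[CH:3]=[CH2:2]`?

As drawn, from left to right, this step is an alpha',beta elimination of a free sulfonium ylide over five centres, the ylide carbon taking the beta hydrogen, giving an alkene and a sulfide.

H3 passes from C3 to C8: H3-C3 breaks and H3-C8 forms. C2-S9 breaks as well, and C3-C2 rises to a double bond.

What sits at these atoms in the reactant? S9 is a sulfonium centre with a formal positive charge, bonded to C8, C2 and a methyl group. C8 is a methylene carbon with a formal negative charge. C2 is a methylene carbon joined to C3, and C3 carries H3, a second hydrogen and a methoxymethyl group.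

What comes out? Two neutral molecules. C8, now holding the former H3, is a methyl group on S9 in the sulfide `CSC`. C2 is the terminal methylene of the alkene `[CH2:2]=[CH:3]COC`, and the methoxymethyl group stands on C3.

The structures are the gas-phase ones throughout, and a solvent model is laid on them in single-point calculations; a barrier is counted from the reactant at its lowest located minimum; the level is B3LYP-D3(BJ)/def2-SVP throughout, and the kind of energy is electronic.

For this step a barrier of 8.0 kcal/mol in the gas phase stands beside one of 10.4 kcal/mol in a conductor-like polarizable continuum model of acetonitrile; the shift with the change of medium is +2.4 kcal/mol.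

With 62 steps of this class counted, eight of ten shifts lie from +0.3 kcal/mol to +2.2 kcal/mol, around a median of +1.2 kcal/mol; this step is one of the counted; it lies above that span.

When a further step of the class is taken up, add 1.2 kcal/mol to its barrier in the gas phase to estimate the one in the conductor-like model of acetonitrile, in most cases within 1.0 kcal/mol, the span's greatest distance from the median; the margin takes up the spread of the shift: how near a continuum model comes to a real solvent is another matter; with 1.0 kcal/mol of margin on 1.2 kcal/mol, eight cases of ten share the sign of the shift, while its size runs from +0.3 kcal/mol to +2.2 kcal/mol: which way is settled, how far is not.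

This step's barrier by the rule is 8.0 kcal/mol plus 1.2 kcal/mol, which is 9.2 kcal/mol, and the calculation in the conductor-like model of acetonitrile has 10.4 kcal/mol, a distance of 1.2 kcal/mol, outside the margin; with nothing added the gap would be 2.4 kcal/mol.

How often such an estimate holds was counted on some computed cases of the class; for further cases it may hold less often.

This step's gas-phase barrier is better taken from ωB97M-V/def2-TZVP, which on the same geometries gives 15.7 kcal/mol.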